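Student: Given `C[C:7](C#N)=[N+:9]=[N-:4].C/[N:2]=[CH:5]/CC(F)F>>C[C@:7]1(C#N)[N:9]=[N:4][N:2](C)[C@@H:5]1CC(F)F`, which partner gives electrons, and how high is the barrier?

Tutor: For the frontier orbitals we need names: partner A is `C[C:7](C#N)=[N+:9]=[N-:4]`, which bears N4, C7 and N9, and partner B is `C/[N:2]=[CH:5]/CC(F)F`, which bears N2 and C5. The calculation places the HOMO of partner A at -6.7 eV at B3LYP-D3(BJ)/def2-SVP and the LUMO of partner A at -2.4 eV at B3LYP-D3(BJ)/def2-SVP. Across from these stand the HOMO of partner B at -7.1 eV at B3LYP-D3(BJ)/def2-SVP and the LUMO of partner B at -0.4 eV at B3LYP-D3(BJ)/def2-SVP. Which filled orbital lies closer to which empty one? The gap from the HOMO of partner A to the LUMO of partner B at B3LYP-D3(BJ)/def2-SVP, 6.3 eV, is larger than the gap from the HOMO of partner B to the LUMO of partner A at B3LYP-D3(BJ)/def2-SVP, 4.8 eV.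

Now turn to the structures. The step drawn here, read from left to right, is a 1,3-dipolar cycloaddition of a diazo compound to an imine. On the drawing, C7 bears a methyl group and the cyano group. C5 bears a hydrogen and the difluoroethyl group, and N2 bears a methyl group. The new bonds are C7-C5 and N4-N2. C7-N9 drops to a single bond, and C5-N2 drops to a single bond. The drawn product is a five-membered ring.

That leaves several open questions. Does the path stop at an intermediate on the way? How long are the new bonds at the saddle point, and how far has each come? The path runs in one stage. The optimised saddle point has lengths of 2.09 Å for C7-C5 and 2.07 Å for N4-N2 at the transition state, and it carries a single imaginary frequency of 439i cm-1.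

To follow the bonds, we need a scale. The bond orders are of Wiberg's kind, in the IAO basis and the charges are IAO charges, at B3LYP-D3(BJ)/def2-SVP. The new bonds stand at C7-C5 with a bond order of 0.45 at the transition state and N4-N2 with a bond order of 0.39. The existing bonds among the reacting atoms stand at C7-N9 with a bond order of 1.07, C5-N2 with a bond order of 1.46 and N9-N4 with a bond order of 2.32. Where on the way from reactants to product does this structure lie? The two forming bonds have made 40% of their change in bond order on average, and this is a central transition state.

Back to your question about electrons: what has each partner done with its charge at this point? Partner A has given up 0.06 e of charge at the transition state, and partner B has taken up 0.06 e of charge at the transition state.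

Now for the energy. Unless something else is named, barriers are counted from the complex of the two partners and given in electronic energy, in the gas phase, at ωB97M-V/def2-TZVP//B3LYP-D3(BJ)/def2-SVP. The climb to the saddle point comes out as a 26.7 kcal/mol barrier in electronic energy above the complex of the two partners at ωB97M-V/def2-TZVP//B3LYP-D3(BJ)/def2-SVP in the gas phase. What does it cost to bend each partner into shape? The electronic distortion energy of partner A at B3LYP-D3(BJ)/def2-SVP in the gas phase, 28.7 kcal/mol, is larger than that of partner B, 13.1 kcal/mol. The balance against the attraction between the partners runs like this: the 28.7 kcal/mol of electronic energy to distort partner A, the 13.1 kcal/mol of electronic energy to distort partner B and the electronic interaction energy of -25.6 kcal/mol between them add up to the barrier of 16.2 kcal/mol in electronic energy above the separated molecules at B3LYP-D3(BJ)/def2-SVP in the gas phase.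

Where does the step end? The path closes with a -15.5 kcal/mol reaction energy in electronic energy between the minima at the two ends of the path at ωB97M-V/def2-TZVP//B3LYP-D3(BJ)/def2-SVP in the gas phase.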